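The bonds to be made and broken stand in one line: `C[C:7]1=[C:1](c2ccccc2F)[CH2:3][C:2](=[O:8])[CH2:5]1>>C[C:7]([C:1](c1ccccc1F)=[CH2:3])=[CH2:5].[C-:2]#[O+:8]`. C3-C2 and C5-C2 break, and no pair of atoms that were apart becomes bonded. The remaining changes lie in bonds already present: C3-C1 rises to a double bond, C7-C5 rises to a double bond, and C1-C7 drops to a single bond.

What does the starting ring hold? The reactant `C[C:7]1=[C:1](c2ccccc2F)[CH2:3][C:2](=[O:8])[CH2:5]1` is a ketone with a five-membered ring of carbon atoms. Read around the ring, the atoms are C7, C1, C3, C2 and C5, and C5 is bonded back to C7. C7 and C1 share the ring's double bond. C7 bears a methyl group, and C1 bears a phenyl ring with fluorine on the carbon next to the point of attachment. C3 and C5 are methylene carbons, one on each side of C2. C2 is the carbonyl carbon, and it holds O8 by a double bond.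

What leaves, and what stays? C2 and O8 leave as carbon monoxide, `[C-]#[O+]`, drawn with a triple bond and a formal charge on each atom. C3, C1, C7 and C5 stay as an open chain of four carbons in the diene `[CH2:5]=[C:7](C)[C:1](=[CH2:3])c1ccccc1F`. C3 and C5 are its methylene ends, the methyl group is still on C7, and the fluorinated phenyl ring is still on C1. C1-C7 now joins the two double bonds.

How many steps does this take? All of these changes belong to one step, with one saddle point between the ketone and the two products.

How high is that saddle point?

No structure was relaxed in a solvent: each number there rests on single points at the gas-phase geometries and is set against the gas phase; energies are electronic, at B3LYP-D3(BJ)/def2-SVP, the barrier counted from the minimum at the reactant end of the path; 0.5 kcal/mol or less counts as about the same. The calculation gives this step a barrier of 55.6 kcal/mol in the gas phase. The conductor-like model raises the barrier by 2.4 kcal/mol in acetonitrile and raises it by 1.4 kcal/mol in toluene. SMD raises the barrier by 4.5 kcal/mol in acetonitrile and raises it by 3.6 kcal/mol in toluene. The two continuum models part most for toluene: SMD gives a barrier 2.2 kcal/mol higher than the conductor-like model.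

By charge is meant the IAO charge. The labelled atoms as drawn are the ring carbons C7, C1, C3, C2 and C5 and the carbonyl oxygen O8: C3-C2 and C5-C2 break, C3-C1 and C7-C5 rise to double bonds, C1-C7 drops to a single bond, and C2-O8 goes from a double bond to a triple bond. Signs aside, the labelled atoms bear 0.42 e less charge at the transition state than at the reactant end of the path. Of every 100 steps computed alike whose labelled atoms bear over 0.10 e less charge, signs aside, at the transition state, acetonitrile in the conductor-like model lowers the barrier in 31, leaves it about the same in 36 and raises it in 33: this step is one of the 33 with the higher barrier; in SMD acetonitrile raises this step's barrier.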